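On the nitrile oxide `C=C[C:3]#[N+:9][O-:8]`, C3 carries a vinyl group and is tied to N9 by a triple bond as drawn. N9 in turn holds O8, with a formal plus on N9 and a formal minus on O8. That makes a chain of three reacting atoms, C3, N9 and O8, with the vinyl group hanging off the carbon end. On the alkene `O=[N+]([O-])/[CH:1]=[CH:5]/C(F)(F)F`, C1 carries a nitro group, attached through its nitrogen, and one hydrogen. C5 carries a trifluoromethyl group and one hydrogen. The C1-C5 double bond is drawn (E), with those two groups on opposite sides of it. Neither alkene carbon has any other substituent.

The whole reaction as drawn: `C=C[C:3]#[N+:9][O-:8].O=[N+]([O-])/[CH:1]=[CH:5]/C(F)(F)F>>C=C[C:3]1=[N:9][O:8][C@@H:5](C(F)(F)F)[C@@H:1]1[N+](=O)[O-]`. The carbon end of the chain bonds to the nitro-bearing carbon and the oxygen end bonds to the trifluoromethyl-bearing carbon: C3-C1 forms and O8-C5 forms. C3-N9 goes from a triple to a double bond, C1-C5 drops to a single bond, and the formal charges on N9 and O8 are gone.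

The product is the isoxazoline `C=C[C:3]1=[N:9][O:8][C@@H:5](C(F)(F)F)[C@@H:1]1[N+](=O)[O-]`. Its ring has five members. Going round it from the oxygen: O8, N9, C3, C1, C5, and back to O8. C3 keeps the vinyl group, whose carbon-carbon double bond is untouched in the drawing. The nitro group ends up on C1, the ring carbon beside C3, and it keeps its own formal charges. The trifluoromethyl group ends up on C5, the ring carbon bonded to O8. C1 and C5 each still hold their hydrogen, and both are stereocentres in the product.

A card of this reaction's class is counted over 37 reactions that we have computed ourselves, each with a path that joins its two ends; each is, as drawn, a 1,3-dipolar cycloaddition of a nitrile oxide to an alkene; all of them pair a nitrile oxide with an (E)-1,2-disubstituted alkene, come from parent structures in which the group on the nitrile oxide's carbon and the (E) group on the beta carbon of the nitroalkene are varied, and have 13 to 16 non-hydrogen atoms in all. The level is ωB97M-V/def2-TZVP//B3LYP-D3(BJ)/def2-SVP in the gas phase, the energies are electronic, and a barrier counts from the separated molecules. The card's median barrier is 11.5 kcal/mol, and eight of ten of its barriers lie between 8.7 kcal/mol and 14.1 kcal/mol. With each member left out in turn, the median of the others misses its barrier by 1.8 kcal/mol on the mean and comes within two kcal/mol for 65% of them. The card's estimate for this reaction, made without it, comes to 11.5 kcal/mol. Calculated, the barrier is 8.6 kcal/mol. Among the card's barriers this one lies at the lower edge of the span that holds eight of ten. The estimate came out 2.9 kcal/mol too high, a miss larger than the card's mean error of 1.8 kcal/mol. At the saddle point, for C3-C1 eight of ten of the card's reactions have 2.10 Å to 2.23 Å, the card estimates 2.18 Å, and the calculation gives 2.21 Å; for O8-C5 eight of ten of the card's reactions have 2.22 Å to 2.42 Å, the card estimates 2.31 Å, and the calculation gives 2.16 Å. Judged by how far the bond changes have come, the transition state is early.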